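`COC(=O)C[N+:1](=[CH2:5])[O-:4].CO[CH:8]=[CH2:3]>>COC(=O)C[N:1]1[CH2:5][CH2:3][C@H:8](OC)[O:4]1`

`c1ccc([N+:1](=[CH2:5])[O-:4])cc1.CO[CH:8]=[CH2:3]>>CO[C@H:8]1[O:4][N:1](c2ccccc2)[CH2:5][CH2:3]1`

The two reactions shown share their class: either one, taken from left to right as drawn, is a 1,3-dipolar cycloaddition of a nitrone to an alkene.

Same in the (methoxycarbonyl)methyl member and the phenyl member: the alkene partner on the left-hand side is methyl vinyl ether, with the methoxy group on C8 and C3 as the methylene end of the double bond between them. The nitrone core on the left-hand side is also shared: C5 is a methylene end double-bonded to N1, and N1 carries O4. N1 has the formal plus charge and O4 the formal minus charge.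

The right-hand side of each reaction is one neutral molecule, a saturated ring of five atoms running N1, C5, C3, C8, O4 and back to N1. Two bonds are new there: C5-C3 forms and O4-C8 forms. No bond between two labelled atoms is gone outright in the drawing: C5-N1 drops to a single bond, and C3-C8 drops to a single bond.

The one changed group is the substituent on N1. In the (methoxycarbonyl)methyl member it is a methylene carrying a methyl ester; in the phenyl member it is a benzene ring joined to N1 through one ring carbon. On both sides of each reaction, the group stands directly on N1, an atom whose bonds change. C5 and O4 are next to N1, and C3 and C8 lie further off.

The four numbers rest on the structures optimised at B3LYP-D3(BJ)/def2-SVP; lower means more negative or less positive, and a lower member is named only where the two differ by more than 1.0 kcal/mol; both reaction energies are defined alike: the difference between the separate, relaxed molecules of the two sides, with the left-hand side subtracted; gas phase and electronic energy are common to the four reaction energies.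

At B3LYP-D3(BJ)/def2-SVP the reaction energy of the (methoxycarbonyl)methyl member is -40.4 kcal/mol and that of the phenyl member -41.1 kcal/mol, 0.7 kcal/mol from each other: no lower member is named.

Taken at B3LYP-D3(BJ)/def2-TZVP, the reaction energy is -31.4 kcal/mol in the (methoxycarbonyl)methyl member's case and -33.1 kcal/mol in the phenyl member's; the difference comes to 1.7 kcal/mol, and the lower value belongs to the phenyl member.

The difference, the phenyl member's reaction energy less the (methoxycarbonyl)methyl member's, is itself a reaction energy: that of a formal exchange, the phenyl member's reaction run forwards and the (methoxycarbonyl)methyl member's run backwards.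

From B3LYP-D3(BJ)/def2-SVP to B3LYP-D3(BJ)/def2-TZVP, +9.0 kcal/mol is the shift of the (methoxycarbonyl)methyl member's reaction energy and +8.0 kcal/mol that of the phenyl member's; with its sign, the difference is -0.7 kcal/mol before and -1.7 kcal/mol after the change, 1.0 kcal/mol apart.

The count for this class covers 542 pairs built from 654 reactions: this change of level shifts a reaction energy by 7.4 kcal/mol and the difference within a pair by 0.6 kcal/mol, median sizes; in eight pairs out of ten the difference changes by at most 1.2 kcal/mol; a lower member can be named at B3LYP-D3(BJ)/def2-SVP in 389 pairs: at B3LYP-D3(BJ)/def2-TZVP the same member is lower in 358, the other in none, and the call is too close in 31; the pairs counted for the class include this pair.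

If a pair is a new one of this class, the difference at B3LYP-D3(BJ)/def2-SVP is kept as the estimate at B3LYP-D3(BJ)/def2-TZVP, with 1.2 kcal/mol either way covering eight cases out of ten; the ranking is kept in 358 of 389 ranked pairs; single reaction energies are shifted at least twice as much, 7.4 kcal/mol against 0.6 kcal/mol in the median; agreement between the two settings is counted; the accuracy of either level is a separate matter.

The rule, applied to this pair, misses by 1.0 kcal/mol, within the 1.2 kcal/mol allowed; the call is too close at B3LYP-D3(BJ)/def2-SVP; at B3LYP-D3(BJ)/def2-TZVP the lower reaction energy belongs to the phenyl member.

How often such an estimate holds was counted on some computed cases of the class; for further cases it may hold less often.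

On the same geometries the more reliable ωB97M-V/def2-TZVP gives reaction energies of -42.5 kcal/mol for the (methoxycarbonyl)methyl member and -43.4 kcal/mol for the phenyl member.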